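`N#CCC[CH2:7][OH:5]`

Let us draw the ring of four atoms in which everything happens: C7, H7, H5 and O5. In `N#CCC[CH2:7][OH:5]` the bonds C7-H7 and O5-H5 break, H5-H7 forms as the new bond of dihydrogen, and an aldehyde, `N#CCCC=O`, is what remains. The whole step reads `N#CCC[CH2:7][OH:5]>>[H][H].N#CCC[CH:7]=[O:5]`.

Now we change one thing. C7 carries a 2-cyanoethyl group in one member and a 1-hydroxypropan-2-yl group in the other, whose alcohol is `CC(CO)[CH2:7][OH:5]`. The group sits directly on an atom of the ring, the carbon that gives up H7. What does that do to the barrier? Do the distances in the ring respond, and where does the step end?

Before any energy we fix our convention: the level is ωB97M-V/def2-TZVP//B3LYP-D3(BJ)/def2-SVP in the gas phase and the energies are given in electronic energy, unless something else is named; a barrier is counted from the minimum at the reactant end of the path. For the barrier the calculation finds that going from the 2-cyanoethyl member to the 1-hydroxypropan-2-yl member lowers the barrier in electronic energy above the minimum at the reactant end of the path at ωB97M-V/def2-TZVP//B3LYP-D3(BJ)/def2-SVP in the gas phase by 3.0 kcal/mol, from 90.3 kcal/mol to 87.3 kcal/mol.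

Next we walk round the ring at the saddle point. The varied group stands on C7. We ask about C7-H7 at the outset, and C7-H7 at the transition state of the 2-cyanoethyl member, 1.47 Å, and that bond at the transition state of the 1-hydroxypropan-2-yl member, 1.48 Å, are about the same. Across the ring lies the bond from oxygen to hydrogen, where O5-H5 at the transition state of the 2-cyanoethyl member, 1.39 Å, and that bond at the transition state of the 1-hydroxypropan-2-yl member, 1.38 Å, are about the same. For the two hydrogens that meet, H5-H7 at the transition state of the 2-cyanoethyl member, 1.01 Å, and H7-H5 at the transition state of the 1-hydroxypropan-2-yl member, 1.00 Å, are about the same.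

How far has each bond come? A word on the measure: the bond orders are of Wiberg's kind, in the IAO basis, at B3LYP-D3(BJ)/def2-SVP. In the cyano compound C7-H7 is further along than H5-H7 at the transition state of the 2-cyanoethyl member, and at the transition state of the 2-cyanoethyl member, H5-H7 is less advanced than O5-H5. In the diol C7-H7 is further along than H7-H5 at the transition state of the 1-hydroxypropan-2-yl member, and at the transition state of the 1-hydroxypropan-2-yl member, H7-H5 is less advanced than O5-H5. Averaged over the ring, the mean share of their change in bond order that the three forming and breaking bonds have made at the transition state of the 2-cyanoethyl member, 55%, and that at the transition state of the 1-hydroxypropan-2-yl member, 55%, are about the same. As for how evenly the bonds change, the synchronicity at the transition state of the 2-cyanoethyl member, 0.74, and that at the transition state of the 1-hydroxypropan-2-yl member, 0.75, are about the same. On the position along the path, the transition state is central in both members.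

That leaves the end of the step, and there the reaction energy in electronic energy between the minima at the two ends of the path at ωB97M-V/def2-TZVP//B3LYP-D3(BJ)/def2-SVP in the gas phase for the 1-hydroxypropan-2-yl member, 23.0 kcal/mol, is lower than that for the 2-cyanoethyl member, 24.4 kcal/mol.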